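`C[C@H:3]1[O:7][C:4](=O)[CH2:9][CH:6]=[C:1]1c1cccc([N+](=O)[O-])c1>>C/[CH:3]=[C:1](\c1cccc([N+](=O)[O-])c1)[CH:6]=[CH2:9].O=[C:4]=[O:7]`

`CC(C)[C:1]1=[CH:6][CH2:9][C:4](=O)[O:7][C@H:3]1C>>CC(C)/[C:1]([CH:6]=[CH2:9])=[CH:3]\C.O=[C:4]=[O:7]`

Taken from left to right as drawn, the one reaction is a retro-hetero-Diels-Alder loss of carbon dioxide from a 3,6-dihydro-2-pyranone to a diene and so is the other.

The same labelled atoms take part in the 3-nitrophenyl member and the isopropyl member, and the same bonds change in both. Each left-hand side is one molecule, a six-membered ring with one oxygen in it. Going round the ring from the carbon that bears the methyl group, the atoms are C3, O7, the carbonyl carbon C4, C9, C6 and C1, and then back to C3. Each right-hand side is two molecules: carbon dioxide, made up of C4, O7 and the carbonyl oxygen, and an open-chain diene with the carbon chain C3, C1, C6, C9. C9-C4 breaks, and C3-O7 breaks. C1-C3 rises to a double bond. C9-C6 rises to a double bond. O7-C4 rises to a double bond. C6-C1 drops to a single bond, and it is now the link between the two double bonds of the diene.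

The one group that is changed is the group on C1: a 3-nitrophenyl group in the 3-nitrophenyl member, an isopropyl group in the isopropyl member. It sits directly on an atom whose bonds change, on both sides of the reaction: on the ring carbon C1 on the left, on the inner diene carbon C1 on the right. In the 3-nitrophenyl member, the nitro group sits further off, two ring bonds from the carbon bonded to C1.

Reactants and products keep the structures optimised at B3LYP-D3(BJ)/def2-SVP, where their harmonic frequencies are computed as well; a difference of 1.0 kcal/mol or less is too close to call; above that, the lower reaction energy is the more negative or less positive one; for both members the reaction energy is taken between the separate, relaxed molecules of the two sides, right-hand side less left-hand side; the four reaction energies are computed at B3LYP-D3(BJ)/def2-SVP for the gas phase; each free energy is that of ideal gases at 1 atm and 298.15 K; two product molecules have more free motion than the one reactant had, and only the free energy counts that gain of entropy. The reaction energies in electronic energy are 3.6 kcal/mol (the 3-nitrophenyl member) and 7.3 kcal/mol (the isopropyl member); the 3-nitrophenyl member's reaction energy is the lower of the two, by 3.7 kcal/mol. For the reaction energy in free energy the calculation returns -11.3 kcal/mol for the 3-nitrophenyl member and -7.8 kcal/mol for the isopropyl member, so that the 3-nitrophenyl member lies 3.5 kcal/mol lower. The difference, the isopropyl member's reaction energy less the 3-nitrophenyl member's, is what a formal exchange would cost or give: the isopropyl member's reaction forwards together with the 3-nitrophenyl member's backwards. On going from electronic energy to free energy the reaction energy of the 3-nitrophenyl member shifts by -14.9 kcal/mol, the one of the isopropyl member by -15.1 kcal/mol; the difference between the two changes by 0.2 kcal/mol, from +3.7 kcal/mol to +3.5 kcal/mol. For this class the count runs over 300 pairs, which draw on 247 reactions: one reaction energy shifts by 14.4 kcal/mol and a pair's difference by 0.5 kcal/mol (median sizes); in eight pairs out of ten the difference changes by 1.2 kcal/mol at most; ranking is possible in electronic energy for 215 pairs: in free energy the ranking comes out the same in 176, opposite in 1, too close to call in 38; this pair was itself counted. For one more pair from the class, take the difference in free energy to be its value in electronic energy: within 1.2 kcal/mol of that value eight times out of ten; of the 215 ranked pairs the ranking survives in 176; the 0.5 kcal/mol of a difference compares with 14.4 kcal/mol for a reaction energy on its own: at least double; whether the harmonic treatment is right in itself, these counts do not say. This pair: a change of 0.2 kcal/mol in the difference, within the 1.2 kcal/mol that covers eight pairs in ten; the 3-nitrophenyl member stays the lower member, in electronic energy and in free energy.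

How often such an estimate holds was counted on some computed cases of the class; for further cases it may hold less often.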